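`[BH3-:8][NH3+:5].COc1cccc([C:2](C(F)(F)F)=[O:1])c1>>[BH2:8][NH2:5].COc1cccc([C@@H:2](C(F)(F)F)[OH:1])c1`

`[BH3-:8][NH3+:5].Fc1cccc([C:2](C(F)(F)F)=[O:1])c1>>[BH2:8][NH2:5].Fc1cccc([C@H:2](C(F)(F)F)[OH:1])c1`

Taken from left to right as drawn, the one reaction is a transfer of two hydrogens from an amine borane to a carbonyl group and so is the other.

Both reactions have the same amine borane, `[BH3-][NH3+]`, on the left-hand side and the same aminoborane, `BN`, on the right-hand side. Beside the amine borane stands a trifluoromethyl ketone: `COc1cccc([C:2](=[O:1])C(F)(F)F)c1` in the 3-methoxyphenyl member, `[O:1]=[C:2](c1cccc(F)c1)C(F)(F)F` in the 3-fluorophenyl member. Its carbonyl carbon is C2 and its carbonyl oxygen is O1. Beside the aminoborane stands the secondary alcohol derived from that ketone: `COc1cccc([C@H](O)C(F)(F)F)c1` in the 3-methoxyphenyl member, `O[C@H](c1cccc(F)c1)C(F)(F)F` in the 3-fluorophenyl member.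

The right-hand side has two bonds that the left-hand side lacks: H5-O1 on the oxygen of the former carbonyl group and H8-C2 on its carbon. Two bonds of the left-hand side are gone: H5-N5 at the nitrogen end of the amine borane and B8-H8 at its boron end. C2-O1 drops to a single bond. The formal charges drawn on B8 and N5 are absent on the right-hand side.

The one group changed is the aryl group on C2, 3-methoxyphenyl in one member and 3-fluorophenyl in the other. On each side it sits directly on C2, an atom whose bonds change. Within that group, the methoxy group or the fluorine atom stands further off, on the ring carbon next but one to the ring carbon bonded to C2.

The reaction energies compared come from the single level B3LYP-D3(BJ)/def2-SVP, for the gas phase; a difference of 1.0 kcal/mol or less is too close to call; above that, the lower reaction energy is the more negative or less positive one; reactants and products keep the structures optimised at B3LYP-D3(BJ)/def2-SVP, where their harmonic frequencies are computed as well; either member's reaction energy is a difference between the separate, relaxed molecules of the two sides: right-hand side less left-hand side; in the free energies the temperature is 298.15 K and each molecule is an ideal gas at 1 atm.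

For the reaction energy in electronic energy the calculation returns -23.2 kcal/mol for the 3-methoxyphenyl member and -24.3 kcal/mol for the 3-fluorophenyl member, so that the 3-fluorophenyl member lies 1.1 kcal/mol lower.

In free energy the 3-methoxyphenyl member shows a reaction energy of -21.9 kcal/mol, the 3-fluorophenyl member one of -22.9 kcal/mol, 1.0 kcal/mol from each other: no lower member is named.

The difference, the 3-fluorophenyl member's reaction energy less the 3-methoxyphenyl member's, is what a formal exchange would cost or give: the 3-fluorophenyl member's reaction forwards together with the 3-methoxyphenyl member's backwards.

As the kind of energy changes, the 3-methoxyphenyl member's reaction energy shifts by +1.3 kcal/mol, the 3-fluorophenyl member's by +1.4 kcal/mol; the difference reads -1.1 kcal/mol in electronic energy and -1.0 kcal/mol in free energy and so changes by 0.1 kcal/mol.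

The count for this class covers 271 pairs built from 249 reactions: the median sizes are 2.0 kcal/mol for the shift of a reaction energy and 0.4 kcal/mol for the change of a difference; in eight pairs out of ten the change stays at 0.8 kcal/mol or less; a lower member can be named in electronic energy in 198 pairs: in free energy the same member is lower in 184, the other in none, and the call is too close in 14; this pair was itself counted.

Looking ahead to the next pair of this class, carry the difference in electronic energy over unchanged; eight times out of ten the difference in free energy lies within 0.8 kcal/mol of that; in 184 of the 198 ranked pairs the lower member stays the same; for a single reaction energy the median shift is 2.0 kcal/mol, two times the difference's 0.4 kcal/mol or more; whether the harmonic treatment is right in itself, these counts do not say.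

The rule, applied to this pair, misses by 0.1 kcal/mol, within the 0.8 kcal/mol allowed; the 3-fluorophenyl member lies lower in electronic energy, while in free energy no lower member can be named.

How often such an estimate holds was counted on some computed cases of the class; for further cases it may hold less often.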